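Start with what the drawing alone tells. In the diene `F/[CH:1]=[CH:3]/[CH:8]=[CH2:9]` a fluorine sits on C1, one end of the four-carbon chain, and the other end, C9, is a plain methylene. In the alkene `NC(=O)[CH:2]=[CH2:4]` the primary amide group sits on C2, and C4 is an unsubstituted methylene end. The product `NC(=O)[C@@H:2]1[C@@H:1](F)[CH:3]=[CH:8][CH2:9][CH2:4]1` is a ring of six carbons in which the fluorine-bearing carbon and the amide-bearing carbon are neighbours.

Which bonds have to change for that? Two new bonds form, C9-C4 and C1-C2. C9-C8, C3-C1 and C4-C2 each drop to a single bond, and C8-C3 rises to a double bond. At the saddle point the reacting atoms make a ring of six atoms, the diene is s-cis, and the approach is exo. The geometries of this saddle point and of the minima on both sides were optimised at B3LYP-D3(BJ)/def2-SVP.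

How high is the climb, and how firmly does the answer depend on the level that is asked? Before any energy can be quoted, its convention has to be known: what follows is electronic energy at B3LYP-D3(BJ)/def2-SVP in the gas phase wherever nothing else is named, with each barrier counted from the separated molecules.

What happens to the barrier when the same structures are given to another level? In the single points on these structures, set against B3LYP-D3(BJ)/def2-SVP, ωB97M-V/def2-TZVP//B3LYP-D3(BJ)/def2-SVP raises the barrier, counted from the separated molecules, by 6.8 kcal/mol, both in electronic energy in the gas phase. And what of the remaining level? There, set against B3LYP-D3(BJ)/def2-SVP, ωB97X-D/def2-TZVP//B3LYP-D3(BJ)/def2-SVP raises the barrier, counted from the separated molecules, by 7.8 kcal/mol, both in electronic energy in the gas phase.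

The shifts are now told. What are the barriers themselves? In the calculation, keeping the structures of the saddle point and of the minima on both sides as B3LYP-D3(BJ)/def2-SVP gave them, the barrier in electronic energy above the separated molecules in the gas phase is 9.0 kcal/mol at B3LYP-D3(BJ)/def2-SVP, 15.8 kcal/mol at ωB97M-V/def2-TZVP and 16.8 kcal/mol at ωB97X-D/def2-TZVP.

And what does the reaction energy come to at each of the three? The geometry's own level yields a reaction energy of -49.3 kcal/mol in electronic energy between the separate, relaxed molecules of the two sides at B3LYP-D3(BJ)/def2-SVP in the gas phase. Next stands a reaction energy of -49.8 kcal/mol in electronic energy between the separate, relaxed molecules of the two sides at ωB97M-V/def2-TZVP//B3LYP-D3(BJ)/def2-SVP in the gas phase. The third value is a reaction energy of -48.4 kcal/mol in electronic energy between the separate, relaxed molecules of the two sides at ωB97X-D/def2-TZVP//B3LYP-D3(BJ)/def2-SVP in the gas phase.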